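The bonds that have to be made and broken stand in the labels of the reaction `CC(C)Oc1ccc([CH2:4][c:2]2[n:9][o:1][c:8](=O)[o:3]2)cc1>>CC(C)Oc1ccc([CH2:4][N:9]=[C:2]=[O:3])cc1.O=[C:8]=[O:1]`. As drawn, from left to right, this step is a loss of carbon dioxide from a dioxazolone to an isocyanate (the Lossen type). C4-N9 forms; C4-C2, N9-O1 and C8-O3 break. The reactant `CC(C)Oc1ccc([CH2:4][c:2]2[n:9][o:1][c:8](=O)[o:3]2)cc1` contains a ring of five atoms, drawn in the sequence C2, N9, O1, C8, O3 and closed by the link from O3 to C2. C8 carries a carbonyl oxygen outside the ring, and this oxygen bears no label. C2 is the ring carbon with the substituent, the methylene carbon C4, which joins the five-membered ring to a benzene ring. On that benzene ring an isopropoxy group stands para to C4. N9 carries no hydrogen and no substituent in the reactant: its partners are C2 and O1. C4 passes from C2 to N9, and its two hydrogens and its aryl carbon stay attached to it. On the product side stand two molecules. In the isocyanate `CC(C)Oc1ccc([CH2:4][N:9]=[C:2]=[O:3])cc1`, the chain runs from C4 through N9 and C2 to O3, with double bonds from N9 to C2 and from C2 to O3. C2-O3 rises to a double bond, and C2 ends with N9 and O3 as its two partners. The second molecule, carbon dioxide `O=[C:8]=[O:1]`, consists of C8, O1 and the unlabelled carbonyl oxygen. O1-C8 rises to a double bond, and C8 ends as the central carbon between the two oxygens. Both sides are drawn neutral, and every atom is without a formal charge. Only the level of the energy changes: the geometries are those of B3LYP-D3(BJ)/def2-SVP; the energies are electronic, in the gas phase; by reaction energy is meant the difference between the separate, relaxed molecules of the two sides. At M06-2X/def2-TZVP this step's reaction energy is -36.8 kcal/mol; at ωB97M-V/def2-TZVP it is -35.2 kcal/mol; the shift is +1.6 kcal/mol. For this class (256 counted steps), the same change of level shifts the reaction energy by +1.6 kcal/mol in the median, by +1.4 kcal/mol to +1.9 kcal/mol in eight of ten; among those counted, this step lies inside that span. For a further step of this class, add 1.6 kcal/mol to its reaction energy at M06-2X/def2-TZVP to estimate the one at ωB97M-V/def2-TZVP, give or take 0.3 kcal/mol (how far the span above reaches from its median); it is the shift's spread that the margin measures: how near either level comes to the true value is another matter. On this step -36.8 kcal/mol plus 1.6 kcal/mol gives -35.2 kcal/mol, which is the value computed at ωB97M-V/def2-TZVP to the tenth.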